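The bonds to make in `Cl[C:3]1=[CH:1]C[CH:4]=[CH:2]1.C[C:8](c1ncco1)=[S:5]>>C[C@:8]1(c2ncco2)[C@H:1]2C[C@H:4]([CH:2]=[C:3]2Cl)[S:5]1` are C1-C8 and C4-S5, and you can read both off the labels. No pair of atoms comes apart as drawn. C8-S5 drops to a single bond. C1-C3 and C2-C4 drop to single bonds, and C3-C2 rises to a double bond. What joins what? The diene is `Cl[C:3]1=[CH:1]C[CH:4]=[CH:2]1`, and it offers C1 and C4, the two ends of its diene unit, to C8 and S5 of the partner.

Now the change. In the oxazol-2-yl member the partner is `C[C:8](=[S:5])c1ncco1`; in the ethyl member it is `CC[C:8](C)=[S:5]`. Both carry a methyl group on C8, and the group that varies stands on C8 as well, directly on an atom that takes on a new bond. What does this one change do to the barrier, and where at the transition state do you see a difference?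

Start with the height of the barrier. Energies are given in electronic energy at ωB97M-V/def2-TZVP//B3LYP-D3(BJ)/def2-SVP in the gas phase and a barrier is counted from the separated molecules, unless something else is named. In the calculation, from the ethyl member to the oxazol-2-yl member the barrier in electronic energy above the separated molecules at ωB97M-V/def2-TZVP//B3LYP-D3(BJ)/def2-SVP in the gas phase goes down by 2.3 kcal/mol, from 9.2 kcal/mol to 6.9 kcal/mol.

Now look at each transition state. Bond orders are Wiberg bond orders in the IAO basis and charges are IAO charges, at B3LYP-D3(BJ)/def2-SVP. As computed, the transition state is early in both members. Which bond do you ask about to begin with? The group stands on C8, and the new bond at C8 is C1-C8. The two members are about the same in the share of its change in bond order that C1-C8 has made, the charge on C1 and the charge on C4, all at the transition state.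

Turn then to C4-S5, the new bond at S5. How far has it come? The share of its change in bond order that C4-S5 has made at the transition state of the ethyl member, 33%, is smaller than that at the transition state of the oxazol-2-yl member, 43%. What about the charges on the two atoms of the carbon-sulfur unit? The charge on C8 at the transition state of the oxazol-2-yl member, -0.11 e, is more negative than that at the transition state of the ethyl member, -0.05 e. The charge on S5 at the transition state of the ethyl member, -0.14 e, is more negative than that at the transition state of the oxazol-2-yl member, -0.04 e.

And where does the step end? The reaction energy in electronic energy between the separate, relaxed molecules of the two sides at ωB97M-V/def2-TZVP//B3LYP-D3(BJ)/def2-SVP in the gas phase for the oxazol-2-yl member, -30.2 kcal/mol, is lower than that for the ethyl member, -29.1 kcal/mol. Now set a second pair of barriers beside the opening pair: the barrier in electronic energy above the separated molecules at B3LYP-D3(BJ)/def2-SVP in the gas phase for the oxazol-2-yl member, 1.1 kcal/mol, is lower than that for the ethyl member, 2.8 kcal/mol.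

Does the share of C4-S5 go along with the barrier here?

In this pair the lower barrier in electronic energy above the separated molecules at ωB97M-V/def2-TZVP//B3LYP-D3(BJ)/def2-SVP in the gas phase goes with the larger share of its change in bond order that C4-S5 has made at the transition state.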